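`CC[N:9]=[N+:8]=[N-:5].COC[C:1]#[CH:4]`

Five reacting atoms, N9, N8, N5, C1 and C4, form the ring in which the bonds change at the saddle point of the step `CC[N:9]=[N+:8]=[N-:5].COC[C:1]#[CH:4]>>CC[n:9]1[n:8][n:5][c:1](COC)[cH:4]1`. As drawn, from left to right, this step is a 1,3-dipolar cycloaddition of an azide to an alkyne. The azide `CC[N:9]=[N+:8]=[N-:5]` carries an ethyl group on N9, and N5 is its terminal nitrogen. The alkyne `[CH:4]#[C:1]COC` bears a methoxymethyl group on C1, and C4 is its terminal carbon, with one hydrogen. Two bonds form, N9-C4 and N5-C1. The product `CC[n:9]1[cH:4][c:1](COC)[n:5][n:8]1` has a five-membered ring of three nitrogen atoms and two carbon atoms, with the ethyl group on N9 and the methoxymethyl group on C1.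

The saddle point and the minima on both sides were optimised at B3LYP-D3(BJ)/def2-SVP, and every other level below is a single point on those geometries. How high is the barrier at the level of the optimisation, and what reaction energy goes with it? What do the other levels give on the same structures, and by how much does each barrier differ from the one at the level of the optimisation? Throughout, unless the sentence names something else, read every energy as electronic energy at B3LYP-D3(BJ)/def2-SVP in the gas phase and every barrier as measured from the separated molecules.

The calculation gives a barrier that comes to 12.4 kcal/mol above the separated molecules, in electronic energy at B3LYP-D3(BJ)/def2-SVP in the gas phase. The step as a whole has a reaction energy that comes to -76.9 kcal/mol between the separate, relaxed molecules of the two sides, in electronic energy at B3LYP-D3(BJ)/def2-SVP in the gas phase.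

The first single point keeps the functional of the optimisation and exchanges the basis set: B3LYP-D3(BJ)/6-31G(d). Computed there is a barrier that comes to 11.5 kcal/mol above the separated molecules, in electronic energy at B3LYP-D3(BJ)/6-31G(d)//B3LYP-D3(BJ)/def2-SVP in the gas phase. The step as a whole then shows a reaction energy that comes to -77.9 kcal/mol between the separate, relaxed molecules of the two sides, in electronic energy at B3LYP-D3(BJ)/6-31G(d)//B3LYP-D3(BJ)/def2-SVP in the gas phase. Going from B3LYP-D3(BJ)/def2-SVP to B3LYP-D3(BJ)/6-31G(d)//B3LYP-D3(BJ)/def2-SVP, in electronic energy in the gas phase, moves the barrier, counted from the separated molecules, by 0.9 kcal/mol: the two values count as about the same.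

The next single point uses the basis set of the optimisation with another functional: PBE0-D3(BJ)/def2-SVP. This single point yields a barrier that comes to 12.1 kcal/mol above the separated molecules, in electronic energy at PBE0-D3(BJ)/def2-SVP//B3LYP-D3(BJ)/def2-SVP in the gas phase. Beside it stands a reaction energy that comes to -86.4 kcal/mol between the separate, relaxed molecules of the two sides, in electronic energy at PBE0-D3(BJ)/def2-SVP//B3LYP-D3(BJ)/def2-SVP in the gas phase. Going from B3LYP-D3(BJ)/def2-SVP to PBE0-D3(BJ)/def2-SVP//B3LYP-D3(BJ)/def2-SVP, in electronic energy in the gas phase, moves the barrier, counted from the separated molecules, by 0.3 kcal/mol: the two values count as about the same.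

Two further levels share one functional and differ in basis set. The first of the pair is M06-2X/6-31G(d), with the basis set of the first single point. Its energies include a barrier that comes to 16.1 kcal/mol above the separated molecules, in electronic energy at M06-2X/6-31G(d)//B3LYP-D3(BJ)/def2-SVP in the gas phase. For the whole step there is a reaction energy that comes to -82.0 kcal/mol between the separate, relaxed molecules of the two sides, in electronic energy at M06-2X/6-31G(d)//B3LYP-D3(BJ)/def2-SVP in the gas phase. Going from B3LYP-D3(BJ)/def2-SVP to M06-2X/6-31G(d)//B3LYP-D3(BJ)/def2-SVP, in electronic energy in the gas phase, raises the barrier, counted from the separated molecules, by 3.7 kcal/mol.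

The second of the pair has a basis set that has appeared at none of the levels so far. The saddle point now stands at a barrier that comes to 20.4 kcal/mol above the separated molecules, in electronic energy at M06-2X/def2-TZVP//B3LYP-D3(BJ)/def2-SVP in the gas phase. The two sides of the step are separated by a reaction energy that comes to -73.5 kcal/mol between the separate, relaxed molecules of the two sides, in electronic energy at M06-2X/def2-TZVP//B3LYP-D3(BJ)/def2-SVP in the gas phase. Going from B3LYP-D3(BJ)/def2-SVP to M06-2X/def2-TZVP//B3LYP-D3(BJ)/def2-SVP, in electronic energy in the gas phase, raises the barrier, counted from the separated molecules, by 8.0 kcal/mol.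

The last level has a functional and a basis set of its own. On the same structures it provides a barrier that comes to 18.0 kcal/mol above the separated molecules, in electronic energy at ωB97X-D/6-311+G(d,p)//B3LYP-D3(BJ)/def2-SVP in the gas phase. With it goes a reaction energy that comes to -77.9 kcal/mol between the separate, relaxed molecules of the two sides, in electronic energy at ωB97X-D/6-311+G(d,p)//B3LYP-D3(BJ)/def2-SVP in the gas phase. Going from B3LYP-D3(BJ)/def2-SVP to ωB97X-D/6-311+G(d,p)//B3LYP-D3(BJ)/def2-SVP, in electronic energy in the gas phase, raises the barrier, counted from the separated molecules, by 5.6 kcal/mol.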